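Student: When the same step is computed by two kinds of calculation, how far apart do its barriers stand, and what should I allow for on a next step of its class?

Tutor: Start with the groups at the reacting atoms, as drawn in `C/[N+:7]([CH2-:8])=[CH:9]/[C:3](C)=O.FC(F)(F)[CH:4]=[CH2:5]>>C[N:7]1[CH2:8][C@H:4](C(F)(F)F)[CH2:5][C@H:9]1[C:3](C)=O`. In the left-hand molecule, nitrogen N7 carries a methyl group and a formal positive charge. It is bonded to two carbons: C8, a methylene end with a formal negative charge, and C9, which bears one hydrogen and the acetyl group, attached through C3. In the alkene, C4 bears one hydrogen and the trifluoromethyl group, and C5 is a methylene end. The step drawn here, read from left to right, is a 1,3-dipolar cycloaddition of an azomethine ylide to an alkene.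

Two bonds form in this step, and each joins one end of the ylide to one end of the alkene. C9-C5 is one new bond, and it links the acetyl-bearing carbon to the methylene end of the alkene. C8-C4 is the other new bond, and it links the methylene end of the ylide to the carbon with the trifluoromethyl group. C5-C4 drops to a single bond, and so does N7-C9.

The product has a new ring of five atoms: N7, C8, C4, C5 and C9. Its nitrogen is a neutral amine nitrogen that keeps the methyl group, and C8 and C5 are now ring methylene groups. C4 and C9 are stereocentres, each with one hydrogen, and they bear the trifluoromethyl and acetyl groups. The transition state of this step has the endo shape, with the acetyl carbonyl group s-cis to the reacting N7-C9 double bond.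

Counted from the complex of the two partners: electronic energies, gas phase, geometries from B3LYP-D3(BJ)/def2-SVP throughout. From the separated molecules this step's barrier at M06-2X/def2-TZVP reads 0.1 kcal/mol; they first bind to a complex 7.5 kcal/mol below them, and from that complex the barriers here are counted. The barrier of this step: 7.6 kcal/mol at M06-2X/def2-TZVP; 7.4 kcal/mol at ωB97M-V/def2-TZVP; the move, -0.2 kcal/mol. In its class, 308 steps computed alike, the same change comes to -0.3 kcal/mol in the median and to between -0.6 kcal/mol and +0.2 kcal/mol in eight of ten: this step lies inside that span. Between M06-2X/def2-TZVP and ωB97M-V/def2-TZVP the class's median move is small, -0.3 kcal/mol: on a next step of this class computed alike it is the allowance that counts: 0.5 kcal/mol around the barrier at M06-2X/def2-TZVP with the median added, as in eight of ten or more of these steps. This step's own sum, 7.3 kcal/mol, misses its barrier at ωB97M-V/def2-TZVP by 0.1 kcal/mol: within the allowance; taken as it is, the barrier at M06-2X/def2-TZVP misses that at ωB97M-V/def2-TZVP by 0.2 kcal/mol; this step is itself among the 308 steps counted.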